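`C/[N+:1]([CH2-:4])=[CH:6]\C#N.FC(F)(F)[C:9]#[CH:2]>>C[N:1]1[CH2:4][CH:2]=[C:9](C(F)(F)F)[C@@H:6]1C#N`

`C/[N+:1]([CH2-:4])=[CH:6]\C#N.CC[C:9]#[CH:2]>>CC[C:9]1=[CH:2][CH2:4][N:1](C)[C@@H:6]1C#N`

The two reactions shown share their class: either one, taken from left to right as drawn, is a 1,3-dipolar cycloaddition of an azomethine ylide to an alkyne. One group separates the two structures: a trifluoromethyl group in the trifluoromethyl member, an ethyl group in the ethyl member. The left-hand side of each reaction holds the same ylide and an alkyne. In the ylide, N1 bears a methyl group, is joined to the methylene carbon C4 and stands in a double bond to C6, which bears a cyano group and one hydrogen; N1 carries a formal positive charge and C4 a formal negative charge. In the alkyne, C9 is triply bonded to C2, and C2 bears one hydrogen. The right-hand side of each reaction is a single molecule, a five-membered ring of one nitrogen atom and four carbon atoms. In both reactions the new bonds are C6-C9 and C4-C2, and they close the ring. No link between two atoms is gone: the C9-C2 triple bond is a double bond on the right-hand side, the double bond at N1 is a single bond, and the two formal charges are absent. The changed group sits directly on C9, an atom whose bonds change: on the left-hand side an alkyne carbon, on the right-hand side a ring carbon joined to C6.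

Reaction energies are ranked with their signs, the more negative being the lower, and not ranked at 1.0 kcal/mol or less apart; the four reaction energies are electronic energies, computed for the gas phase; a reaction energy is, for both members, the difference between the separate, relaxed molecules of the two sides, left-hand side subtracted from right-hand side; the four numbers rest on the structures optimised at B3LYP-D3(BJ)/def2-SVP. At B3LYP-D3(BJ)/def2-SVP, -79.6 kcal/mol is computed as the reaction energy of the trifluoromethyl member, -73.3 kcal/mol as that of the ethyl member; the difference comes to 6.3 kcal/mol, and the lower value belongs to the trifluoromethyl member. At B3LYP-D3(BJ)/def2-TZVP the reaction energy of the trifluoromethyl member is -71.9 kcal/mol and that of the ethyl member -66.5 kcal/mol: the trifluoromethyl member is lower in reaction energy by 5.4 kcal/mol. The ethyl member's reaction energy less the trifluoromethyl member's equals the energy of an exchange on paper, in which the ethyl member's reaction runs forwards and the trifluoromethyl member's backwards. As the level changes, the trifluoromethyl member's reaction energy shifts by +7.7 kcal/mol, the ethyl member's by +6.8 kcal/mol; the difference reads +6.3 kcal/mol at B3LYP-D3(BJ)/def2-SVP and +5.4 kcal/mol at B3LYP-D3(BJ)/def2-TZVP and so changes by 0.9 kcal/mol. For this class the count runs over 545 pairs, which draw on 374 reactions: this change of level shifts a reaction energy by 7.3 kcal/mol and the difference within a pair by 0.5 kcal/mol, median sizes; in eight pairs out of ten the difference changes by at most 0.9 kcal/mol; a lower member can be named at B3LYP-D3(BJ)/def2-SVP in 468 pairs: at B3LYP-D3(BJ)/def2-TZVP the same member is lower in 448, the other in none, and the call is too close in 20; that count includes this pair. For one more pair from the class, estimate the difference at B3LYP-D3(BJ)/def2-TZVP by the one at B3LYP-D3(BJ)/def2-SVP; eight times out of ten the two lie within 0.9 kcal/mol; of the 468 ranked pairs the ranking survives in 448; the 0.5 kcal/mol of a difference compares with 7.3 kcal/mol for a reaction energy on its own: at least double; the counts compare one setting with the other and give no verdict on either level. The rule, applied to this pair, misses by 0.9 kcal/mol, within the 0.9 kcal/mol allowed; the trifluoromethyl member stays the lower member, at B3LYP-D3(BJ)/def2-SVP and at B3LYP-D3(BJ)/def2-TZVP.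

How often such an estimate holds was counted on some computed cases of the class; for further cases it may hold less often.

On the same geometries the more reliable ωB97M-V/def2-TZVP gives reaction energies of -83.4 kcal/mol for the trifluoromethyl member and -77.7 kcal/mol for the ethyl member.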